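In `F[C:8]F.CCC[C:4](C)=[CH2:7]>>CCC[C@@:4]1(C)[C:8](F)(F)[CH2:7]1`, the only groups on C8 are two fluorine atoms. C4 carries a methyl group and a propyl chain, while C7 is a bare methylene end. The step drawn here, read from left to right, is an addition of a singlet carbene to an alkene (cyclopropanation). Partner A is `F[C:8]F`, which bears C8, and partner B is `[CH2:7]=[C:4](C)CCC`, which bears C4 and C7.

What has to change? Two bonds form, C8-C7 and C8-C4, and C7-C4 drops to a single bond. The drawn product holds a three-membered ring, with the two fluorine atoms on one corner and the methyl group and the propyl chain on another. The third corner is a plain methylene. So the two alkene ends that meet the carbene carbon differ: one bears two groups, the other none.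

Does that difference show at the transition state? Does C8 stand at the same distance from C4 and from C7 there? The optimised structure has C8-C7 at 1.99 Å and C8-C4 at 2.58 Å at the transition state. The finished ring has C8-C7 measuring 1.48 Å at the product end of the path and C8-C4 measuring 1.49 Å.

Distances alone leave open how much bonding has built up, and where the saddle point lies between the two ends of the path. By bond order is meant the Wiberg bond order in the IAO basis, by charge the IAO charge, at B3LYP-D3(BJ)/def2-SVP. The saddle point carries a bond order of 0.45 for C8-C7 at the transition state, a bond order of 0.30 for C8-C4 and a bond order of 1.49 for C7-C4. C8-C7 has covered 43% of the way to its product bond order, and C8-C4 has covered 28% of the way to its product bond order. On average the two forming bonds stand at 36% of their change in bond order, and this is an early transition state. The path runs in one stage.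

Electrons have to pass between the partners as the new bonds build. In which direction do they go? Partner B has given up 0.19 e of charge at the transition state, and partner A has taken up 0.19 e of charge at the transition state. Among the frontier orbitals, the gap from the HOMO of partner B to the LUMO of partner A at B3LYP-D3(BJ)/def2-SVP, 4.3 eV, is smaller than the gap from the HOMO of partner A to the LUMO of partner B at B3LYP-D3(BJ)/def2-SVP, 8.7 eV.

Partner A has three atoms to reshape, partner B a whole carbon skeleton. What does it cost to bend each one into its shape at the saddle point? The level is M06-2X/def2-TZVP//B3LYP-D3(BJ)/def2-SVP in the gas phase, the energies are given in free energy (low modes after Grimme, 1 atm) and a barrier is counted from the separated molecules, unless something else is named. The electronic distortion energy of partner B at B3LYP-D3(BJ)/def2-SVP in the gas phase, 6.1 kcal/mol, is larger than that of partner A, 1.6 kcal/mol. Against this cost stands an electronic interaction energy of -9.6 kcal/mol between the two distorted partners at the transition state at B3LYP-D3(BJ)/def2-SVP in the gas phase.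

How high is the climb for the whole step? The calculation finds a barrier of 17.1 kcal/mol in free energy (low modes after Grimme, 1 atm) above the separated molecules at M06-2X/def2-TZVP//B3LYP-D3(BJ)/def2-SVP in the gas phase. And where does the step end? It closes with a -37.4 kcal/mol reaction energy in free energy (low modes after Grimme, 1 atm) between the separate, relaxed molecules of the two sides at M06-2X/def2-TZVP//B3LYP-D3(BJ)/def2-SVP in the gas phase.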